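How high is the barrier for `CC/[CH:3]=[N+:1](\C)[CH2-:6].C[C:4](CC#N)=[CH2:2]>>CC[C@H:3]1[N:1](C)[CH2:6][CH2:2][C@@:4]1(C)CC#N`, and how far have the new bonds come at its transition state?

The forecaster's first thought was that the left-hand reactant would be a very reactive dipole. As drawn, from left to right, this step is a 1,3-dipolar cycloaddition of an azomethine ylide to an alkene. Partner A is `[CH2-:6]/[N+:1](C)=[CH:3]/CC`, which bears N1, C3 and C6, and partner B is `[CH2:2]=[C:4](C)CC#N`, which bears C2 and C4.

Let us read the drawing before going on. N1 stands between C3 and C6 and carries a methyl group. C3 carries an ethyl group, while C6 is a bare methylene end. In partner B, C2 is the methylene end of the double bond, and C4 carries a methyl group and a cyanomethyl arm. Two bonds form, C3-C4 and C6-C2, and a ring of five atoms closes: N1, C3, C4, C2 and C6. C4-C2 drops to a single bond, and C3-N1 drops to a single bond too.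

Now follow the forecaster's reasoning from there. It reasoned that partner A had no electron-withdrawing substituent and so would lie high in energy. The forecaster judged partner B to be a simple olefin, with its cyanomethyl group insulated from the double bond by a saturated carbon. It concluded that nothing on the alkene would pull electron density toward it. The forecaster thought that the bond between the substituted ends would add to the barrier as well. From this the forecaster inferred a figure for the barrier above the complex.

The lengths came next. The forecaster expected C6-C2 to be the shorter forming bond at the transition state, since it would join the two most exposed atoms. It expected C3-C4 to stay the longer one, since C3 would bring its ethyl group to a C4 that would become a quaternary centre. The forecaster judged the reaction strongly exothermic, so the transition state should lie early, with both bonds still long.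

Now let us turn to the calculation, taking the geometry of the saddle point to begin with. That saddle point carries a single imaginary frequency of 230i cm-1. Of the stretching of the two forming bonds in the imaginary mode, C6-C2 makes up 66%.

Take the bond between the two methylene ends. The optimised structure has a C6-C2 distance of 2.46 Å at the transition state. The forecast of 2.20 Å for C6-C2 is 0.26 Å shorter than the calculated value.

At the substituted ends the same structure has a C3-C4 distance of 2.61 Å. Turning to C3-C4, the forecast of 2.45 Å for C3-C4 is 0.16 Å shorter than the calculated value. Set side by side, C6-C2 at the transition state, 2.46 Å, is shorter than C3-C4, 2.61 Å. For comparison, the product ring has a C3-C4 distance of 1.59 Å at the product end of the path and a C6-C2 distance of 1.54 Å.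

Distances are one measure, and the electrons give us another. Here bond orders are Wiberg bond orders in the IAO basis and charges are IAO charges, at B3LYP-D3(BJ)/def2-SVP. The new bonds stand at C3-C4 with a bond order of 0.19 at the transition state and C6-C2 with a bond order of 0.26. Around them the same structure has C3-N1 with a bond order of 1.34, C4-C2 with a bond order of 1.66 and C6-N1 with a bond order of 1.32.

You can also put these on a scale from one end of the path to the other: C3-C4 has made 17% of its change in bond order, and C6-C2 has made 22% of its change in bond order. Comparing the two, C6-C2 and C3-C4 are about equally far along at the transition state. As one figure for the pair, the two forming bonds have made 19% of their change in bond order on average at the transition state. On the look of the transition state, the blind forecast that the transition state would be early holds: the transition state is early.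

The charges let you follow the same four carbons. At C3 the path opens with a charge of -0.21 e on C3 at the reactant end of the path and reaches a charge of -0.15 e on C3 at the transition state. At C6 it opens with a charge of -0.37 e on C6 at the reactant end of the path and reaches a charge of -0.30 e on C6 at the transition state. On partner B, C4 opens with a charge of 0.02 e on C4 at the reactant end of the path and reaches a charge of -0.02 e on C4 at the transition state. C2 opens with a charge of -0.30 e on C2 at the reactant end of the path and reaches a charge of -0.31 e on C2 at the transition state.

Now the orbitals and energies, which need one convention: what follows is electronic energy at ωB97M-V/def2-TZVP on geometries from B3LYP-D3(BJ)/def2-SVP in the gas phase, with each barrier counted from the complex of the two partners, wherever nothing else is named. For the frontier orbitals, the calculation places the HOMO of partner A at -4.0 eV at B3LYP-D3(BJ)/def2-SVP and the LUMO of partner B at -0.1 eV at B3LYP-D3(BJ)/def2-SVP. The other pairing has the HOMO of partner B at -7.4 eV at B3LYP-D3(BJ)/def2-SVP and the LUMO of partner A at 0.0 eV at B3LYP-D3(BJ)/def2-SVP. Comparing the two pairings, the gap from the HOMO of partner B to the LUMO of partner A at B3LYP-D3(BJ)/def2-SVP, 7.4 eV, is larger than the gap from the HOMO of partner A to the LUMO of partner B at B3LYP-D3(BJ)/def2-SVP, 3.9 eV.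

Each partner must also change shape to reach the saddle point. Partner A needs 4.4 kcal/mol of electronic energy to distort partner A into its transition-state shape at B3LYP-D3(BJ)/def2-SVP in the gas phase. Partner B needs 5.4 kcal/mol of electronic energy to distort partner B into its transition-state shape at B3LYP-D3(BJ)/def2-SVP in the gas phase. Once distorted, the two meet with an electronic interaction energy of -18.2 kcal/mol between the two distorted partners at the transition state at B3LYP-D3(BJ)/def2-SVP in the gas phase.

The reaction as a whole comes to a -64.7 kcal/mol reaction energy between the minima at the two ends of the path, in electronic energy at ωB97M-V/def2-TZVP//B3LYP-D3(BJ)/def2-SVP in the gas phase. That leaves your first question, the height of the saddle point, and the calculation gives a barrier that comes to 3.1 kcal/mol above the complex of the two partners, in electronic energy at ωB97M-V/def2-TZVP//B3LYP-D3(BJ)/def2-SVP in the gas phase. The blind forecast of 12.0 kcal/mol for the barrier in electronic energy above the complex of the two partners at ωB97M-V/def2-TZVP//B3LYP-D3(BJ)/def2-SVP in the gas phase lies 8.9 kcal/mol over the calculated value.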